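`Fc1cccc([C:2]#[N+:9][O-:3])c1.FC(F)(F)[C:4]#[CH:1]`

Student: When someone quotes "the barrier" for this reaction, which number do they mean?

Tutor: Start with the ring of five reacting atoms at the transition state, C2, N9, O3, C1 and C4, and with the step as drawn: `Fc1cccc([C:2]#[N+:9][O-:3])c1.FC(F)(F)[C:4]#[CH:1]>>Fc1cccc(-[c:2]2[n:9][o:3][cH:1][c:4]2C(F)(F)F)c1`. As drawn, from left to right, this step is a 1,3-dipolar cycloaddition of a nitrile oxide to an alkyne.

Read the left side atom by atom. C2 is the carbon that carries the fluorinated benzene ring, N9 stands next to it with a positive formal charge, and O3 ends the chain with a negative one. In `[CH:1]#[C:4]C(F)(F)F`, C4 carries the trifluoromethyl group and C1 carries the hydrogen, with a triple bond between them. Two bonds form, C2-C4 and O3-C1, and these two close the ring.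

So what do we ask of this one saddle point? How high does it stand above the two molecules apart? Does that height stay put when one kind of energy is exchanged for another, and which way does each exchange push it?

Set the ground rules before any number: here the level is ωB97M-V/def2-TZVP//B3LYP-D3(BJ)/def2-SVP in the gas phase, energies are told in electronic energy and a barrier is measured from the separated molecules, save where something else is named. On that footing the calculation gives a barrier of 11.0 kcal/mol at ωB97M-V/def2-TZVP//B3LYP-D3(BJ)/def2-SVP in the gas phase, in electronic energy, above the separated molecules.

The next kind of energy brings in the zero-point energy. The computed value is then a barrier of 11.5 kcal/mol at ωB97M-V/def2-TZVP//B3LYP-D3(BJ)/def2-SVP in the gas phase, in electronic energy with zero-point energy, above the separated molecules. The barrier, counted from the separated molecules, moves by 0.5 kcal/mol when electronic energy with zero-point energy takes the place of electronic energy at B3LYP-D3(BJ)/def2-SVP in the gas phase: the two values count as about the same.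

Enthalpy comes next, with a barrier of 11.3 kcal/mol at ωB97M-V/def2-TZVP//B3LYP-D3(BJ)/def2-SVP in the gas phase, in enthalpy, above the separated molecules. The barrier, counted from the separated molecules, moves by 0.3 kcal/mol when enthalpy takes the place of electronic energy at B3LYP-D3(BJ)/def2-SVP in the gas phase: the two values count as about the same.

Now for the free energy. Its activation value is the difference between the transition state and the reactants in their standard state, the quantity that enters the rate expression of transition-state theory. The harmonic treatment arrives at a barrier of 22.9 kcal/mol at ωB97M-V/def2-TZVP//B3LYP-D3(BJ)/def2-SVP in the gas phase, in free energy (harmonic, 1 atm), above the separated molecules. Set beside the bare value, the barrier, counted from the separated molecules, rises by 11.9 kcal/mol when free energy (harmonic, 1 atm) takes the place of electronic energy at B3LYP-D3(BJ)/def2-SVP in the gas phase.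

Two choices remain inside the free energy. One is how the low modes are handled, and the Grimme treatment gives a barrier of 24.4 kcal/mol at ωB97M-V/def2-TZVP//B3LYP-D3(BJ)/def2-SVP in the gas phase, in free energy (low modes after Grimme, 1 atm), above the separated molecules. The other is the standard state, a fixed pressure or a fixed concentration. On the concentration scale the harmonic treatment gives a barrier of 21.1 kcal/mol at ωB97M-V/def2-TZVP//B3LYP-D3(BJ)/def2-SVP in the gas phase, in free energy (harmonic, 1 M), above the separated molecules. With both choices made, the calculation has a barrier of 22.5 kcal/mol at ωB97M-V/def2-TZVP//B3LYP-D3(BJ)/def2-SVP in the gas phase, in free energy (low modes after Grimme, 1 M), above the separated molecules. The barrier, counted from the separated molecules, rises by 11.5 kcal/mol when free energy (low modes after Grimme, 1 M) takes the place of electronic energy at B3LYP-D3(BJ)/def2-SVP in the gas phase.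

Where does the path end? It ends at the five-membered ring of `Fc1cccc(-[c:2]2[n:9][o:3][cH:1][c:4]2C(F)(F)F)c1`, with C2-C4 and O3-C1 both in place. The step has a -78.5 kcal/mol reaction energy at B3LYP-D3(BJ)/def2-SVP in the gas phase, in electronic energy, between the minima at the two ends of the path. It also has a -83.3 kcal/mol reaction energy at ωB97M-V/def2-TZVP//B3LYP-D3(BJ)/def2-SVP in the gas phase, in electronic energy, between the minima at the two ends of the path.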